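What does a second kind of calculation make of the barrier of this ring closure, and what do I allow for on a next step of its kind?

Let us start with the groups on the drawing, `C[C:9](=[O:6])/[C:2](C)=[CH:1]/C>>C[C:9]1=[C:2](C)[CH:1](C)[O:6]1`. The open molecule is a ketone with a carbon-carbon double bond next to its carbonyl group. C9 is the carbonyl carbon, double-bonded to O6, and carries a methyl group. C2, its neighbour, carries a methyl group as well and is double-bonded to C1, which bears one methyl group and one hydrogen. What changes in this step is this: a carbon-oxygen bond forms, a carbon-carbon single bond becomes a double bond, a carbon-carbon double bond becomes a single bond and a carbon-oxygen double bond becomes a single bond; the class of this step holds steps that start from one molecule, taken from a public data set and computed anew, that share one pattern of such changes with it. For the class it counts which bonds change and which of them share an atom, nothing else in the molecule; no member has more than 9 non-hydrogen atoms.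

The four reacting atoms run in a chain, O6, C9, C2, C1, and the new bond joins its two ends: C1-O6 forms. At the saddle point these four atoms form a ring. C2-C1 drops to a single bond, C9-C2 rises to a double bond, and C9-O6 drops to a single bond. New in the product is a four-membered ring of one oxygen and three carbons, in which O6 stands between C9 and C1 on two single bonds and C1, with four single bonds, is the one saturated ring carbon.

Gas phase, electronic energies, barriers from the minimum at the reactant end of the path; the geometries come from B3LYP-D3(BJ)/def2-SVP. This step's barrier reads 49.5 kcal/mol at B3LYP-D3(BJ)/def2-SVP and 49.2 kcal/mol at ωB97M-V/def2-TZVP, a move by -0.3 kcal/mol. The 123 steps of its class computed alike show -2.1 kcal/mol in the median for that change, eight of ten between -4.3 kcal/mol and -0.6 kcal/mol: this step lies over the upper end of that span. The class's median move, -2.1 kcal/mol, is smaller than the allowance, so it is the allowance that counts; the barrier at ωB97M-V/def2-TZVP of a next step computed alike is estimated by its barrier at B3LYP-D3(BJ)/def2-SVP with the class's median added, give or take 2.2 kcal/mol: the sum lay that near in eight of ten or more of the steps counted. Taken as it is, this step's barrier at B3LYP-D3(BJ)/def2-SVP misses the one at ωB97M-V/def2-TZVP by 0.3 kcal/mol; once the median is added the distance is 1.8 kcal/mol (the sum: 47.4 kcal/mol): within the allowance; for this one step adding the median widens the miss; the allowance is the greater distance from the median to an end of the span, so a step past the end nearer the median may still lie within it. This step is one of the 123 steps counted.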